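Which bonds change between which atoms in the step `CC1(C)CC[CH:6]([S@:5](C)=[O:8])[CH2:4]C1>>C[S:5][OH:8].CC1(C)CC[CH:6]=[CH:4]C1`, and what correction does its barrier carry? On C6 of the reactant sits the sulfur S5, a stereocentre as drawn, which bears a methyl group and the oxygen O8, drawn with a double bond; next to C6 stands the ring methylene C4, whose hydrogen H4 is the one that moves. The step drawn here, read from left to right, is a sulfoxide syn elimination. The reactant is a cyclohexane ring: C6 carries the sulfinyl group and one hydrogen, C4 carries two hydrogens, and a quaternary ring carbon with two methyl groups stands three ring bonds from C6 in either direction. One reactant molecule gives two product molecules. Two bonds break, H4-C4 and C6-S5, and one forms, H4-O8, all in the same step. C4-C6 rises to a double bond. The ring product is a cyclohexene, with C4 and C6 each bearing one hydrogen. The other product is methanesulfenic acid, in which S5 bears the methyl group and a single bond to O8, and O8 bears the former H4. The two barriers are taken from the reactant at its lowest located minimum; one level serves throughout, B3LYP-D3(BJ)/def2-SVP, for geometries and harmonic frequencies too; free energies are for an ideal gas at 1 atm, 298.15 K; in this class one molecule passes through the saddle point. Zero-point energy, thermal enthalpy and entropy all change on the way up; the first two changes, and minus the temperature times the third, make the electronic barrier a free energy of activation. The correction of -4.4 kcal/mol carries this step's electronic barrier, 28.2 kcal/mol, to the barrier in free energy, 23.8 kcal/mol. One molecule keeps its translation and nearly all its rotation: the entropy term alone comes to -0.3 kcal/mol. The corrections of 127 counted steps of the class have a median of -4.1 kcal/mol; four fifths lie from -5.0 kcal/mol to -3.4 kcal/mol; the step told here lies inside that range. The class's lesson for a further step: electronic barrier less 4.1 kcal/mol for the barrier in free energy; a margin of 0.9 kcal/mol covered at least four in five counted steps. Here: 24.1 kcal/mol with the median correction, 23.8 kcal/mol by the calculation: 0.3 kcal/mol apart, inside the margin. This step's electronic barrier is better taken from ωB97M-V/def2-TZVP, which on the same geometries gives 40.3 kcal/mol.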